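Start with what sits on the reacting atoms in the drawing: `Fc1ccc([C:9](=[O:3])/[CH:7]=[C:8](/C(F)(F)F)[O:5][SiH3:2])cc1>>Fc1ccc(/[C:9]([O:3][SiH3:2])=[CH:7]/[C:8](C(F)(F)F)=[O:5])cc1`. On the left, C8 carries the trifluoromethyl group and O5, and O5 carries the silyl group. C9 carries the fluorophenyl ring and O3, a carbonyl oxygen. C7, with its one hydrogen, links C8 and C9. Silicon has to move from one oxygen to the other: O5-Si2 breaks and O3-Si2 forms. The drawing also has C8-O5 rising to a double bond, C7-C8 dropping to a single bond, C9-C7 rising to a double bond and O3-C9 dropping to a single bond.

As drawn, from left to right, this step is a 1,5-shift of a silyl group between the two oxygens of a silyl enol ether of a 1,3-dicarbonyl compound.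

What barrier would you expect from these structures? The forecaster pictured silicon bound to both oxygens for a moment, inside a cyclic arrangement. The forecaster reasoned that the small silyl group would readily expand its coordination. The forecaster argued that bond breaking and bond making should be well synchronized. Such a shift should be easy, with a barrier below what a true bond cleavage would need.

And the energy of the two sides? The forecaster reasoned that the trifluoromethyl group would be accommodated on the enol ether carbon of the reactant. It expected the trifluoromethyl ketone of the product to be strongly destabilized. The shift should therefore run uphill.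

For the numbers, what follows is electronic energy at ωB97M-V/def2-TZVP on geometries from B3LYP-D3(BJ)/def2-SVP in the gas phase wherever nothing else is named, with each barrier counted from the reactant at its lowest located minimum. How high is the saddle point? The calculation arrives at a 5.7 kcal/mol barrier in electronic energy above the reactant at its lowest located minimum at ωB97M-V/def2-TZVP//B3LYP-D3(BJ)/def2-SVP in the gas phase. The blind forecast of 17.0 kcal/mol for the barrier in electronic energy above the reactant at its lowest located minimum at ωB97M-V/def2-TZVP//B3LYP-D3(BJ)/def2-SVP in the gas phase was 11.3 kcal/mol too high.

Now walk through the kinds of energy. Next in line is a 5.7 kcal/mol barrier in electronic energy with zero-point energy above the reactant at its lowest located minimum at ωB97M-V/def2-TZVP//B3LYP-D3(BJ)/def2-SVP in the gas phase. On to enthalpy, where you find a 5.1 kcal/mol barrier in enthalpy above the reactant at its lowest located minimum at ωB97M-V/def2-TZVP//B3LYP-D3(BJ)/def2-SVP in the gas phase. Free energy comes next, with a 7.0 kcal/mol barrier in free energy (harmonic, 1 atm) above the reactant at its lowest located minimum at ωB97M-V/def2-TZVP//B3LYP-D3(BJ)/def2-SVP in the gas phase. Going from electronic energy to free energy (harmonic, 1 atm) at B3LYP-D3(BJ)/def2-SVP in the gas phase raises the barrier, counted from the reactant at its lowest located minimum, by 1.3 kcal/mol.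

The treatment of low modes after Grimme gives each vibration an entropy between that of a harmonic oscillator and that of a free rotor, closer to the rotor the softer the vibration, while zero-point energy and enthalpy stay harmonic. With that treatment you get a 6.4 kcal/mol barrier in free energy (low modes after Grimme, 1 atm) above the reactant at its lowest located minimum at ωB97M-V/def2-TZVP//B3LYP-D3(BJ)/def2-SVP in the gas phase.

And the standard state? The harmonic route then gives a 7.0 kcal/mol barrier in free energy (harmonic, 1 M) above the reactant at its lowest located minimum at ωB97M-V/def2-TZVP//B3LYP-D3(BJ)/def2-SVP in the gas phase. The route with the treated low modes gives a 6.4 kcal/mol barrier in free energy (low modes after Grimme, 1 M) above the reactant at its lowest located minimum at ωB97M-V/def2-TZVP//B3LYP-D3(BJ)/def2-SVP in the gas phase.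

From where else can you count? The end of the path is a starting point of its own, with a 5.7 kcal/mol barrier in electronic energy above the minimum at the reactant end of the path at ωB97M-V/def2-TZVP//B3LYP-D3(BJ)/def2-SVP in the gas phase.

Where does the step lead? The path ends with a 1.5 kcal/mol reaction energy in electronic energy between the minima at the two ends of the path at ωB97M-V/def2-TZVP//B3LYP-D3(BJ)/def2-SVP in the gas phase. The step shows a 0.9 kcal/mol reaction energy in electronic energy between the minima at the two ends of the path at B3LYP-D3(BJ)/def2-SVP in the gas phase. The two sides have a 1.5 kcal/mol reaction energy in electronic energy between the separate, relaxed molecules of the two sides at ωB97M-V/def2-TZVP//B3LYP-D3(BJ)/def2-SVP in the gas phase. The blind forecast of 3.0 kcal/mol for the reaction energy in electronic energy between the separate, relaxed molecules of the two sides at ωB97M-V/def2-TZVP//B3LYP-D3(BJ)/def2-SVP in the gas phase was 1.5 kcal/mol too high, which counts as a hit.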